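The forecaster saw the two structures and the bonds that change, along with the level and the medium. It saw no number of the calculation. The step as drawn is `CC(=O)/[CH:5]=[N+:3](\C)[CH2-:4].CC(=O)[C:7](C)=[CH2:2]>>CC(=O)[C@@H:5]1[N:3](C)[CH2:4][C@:7](C)(C(C)=O)[CH2:2]1`.

As drawn, from left to right, this step is a 1,3-dipolar cycloaddition of an azomethine ylide to an alkene.

Partner A is `[CH2-:4]/[N+:3](C)=[CH:5]/C(C)=O`, which bears N3, C4 and C5, and partner B is `[CH2:2]=[C:7](C)C(C)=O`, which bears C2 and C7. In partner A, C4 is a bare methylene end, C5 carries an acetyl group and N3 carries a methyl group. In partner B, C2 is a terminal methylene and C7 carries a methyl and an acetyl group. C5-C2 and C4-C7 are the two new bonds. The drawn product holds a five-membered ring.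

The forecaster reasoned that C4 would be the most nucleophilic end of partner A. It thought the acetyl group on C5 would make that end less nucleophilic. The forecaster judged that C2 would be the natural electrophilic site of partner B. C7 was expected to be a hard place to approach, since it would become a quaternary centre. The forecaster concluded that C5-C2 should be the shorter forming bond at the saddle point and that C4-C7 should stay clearly longer. The forecaster reasoned that a small frontier orbital gap should keep the intrinsic barrier down, and that the acetyl group on C5 and the methyl group on C7 should add to it. Both forming bonds were expected to be still long at the saddle point, so the transition state should lie early on the path.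

Now the calculation. What I look at in any new structure is the pair of forming bonds. The optimised saddle point has C5-C2 measuring 2.23 Å at the transition state. The forecast of 2.20 Å for C5-C2 came out 0.03 Å too short, which counts as a hit. The other forming bond comes in with C4-C7 measuring 2.50 Å. On that distance, the forecast of 2.55 Å for C4-C7 came out 0.05 Å too long, which counts as a hit. For scale, the product has C5-C2 measuring 1.55 Å at the product end of the path and C4-C7 measuring 1.59 Å.

Distances alone tell a chemist only part of the story, so bond orders come next. Bond orders are Wiberg bond orders in the IAO basis and charges are IAO charges, at B3LYP-D3(BJ)/def2-SVP. The computed saddle point carries C5-C2 with a bond order of 0.36 at the transition state and C4-C7 with a bond order of 0.21. As drawn, C2-C7 and N3-C5 each drop to a single bond in the product. The bonds already present show C2-C7 with a bond order of 1.49 at the transition state and C4-N3 with a bond order of 1.43. Counted as progress, C5-C2 has covered 33% of the way to its product bond order, and C4-C7 has covered 20% of the way to its product bond order. The two forming bonds have made 26% of their change in bond order on average. As to where the saddle point lies, the blind forecast that the transition state would be early holds: the saddle point is early. The path has a single stage.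

Next, the orbitals of the separate partners. The calculation places the HOMO of partner A at -5.2 eV at B3LYP-D3(BJ)/def2-SVP and the LUMO of partner B at -1.5 eV at B3LYP-D3(BJ)/def2-SVP. Of the two possible pairings, the gap from the HOMO of partner A to the LUMO of partner B at B3LYP-D3(BJ)/def2-SVP, 3.7 eV, is smaller than the gap from the HOMO of partner B to the LUMO of partner A at B3LYP-D3(BJ)/def2-SVP, 5.4 eV. Counted over each whole partner, partner A has given up 0.21 e of charge at the transition state, and partner B has taken up 0.21 e of charge at the transition state.

Now to the energies: here the level is ωB97M-V/def2-TZVP//B3LYP-D3(BJ)/def2-SVP in the gas phase, energies are told in electronic energy and a barrier is measured from the complex of the two partners, save where something else is named. For the cost of reshaping the two molecules, the electronic distortion energy of partner A at B3LYP-D3(BJ)/def2-SVP in the gas phase, 8.3 kcal/mol, and that of partner B, 8.2 kcal/mol, are about the same. Against that stands an electronic interaction energy of -21.4 kcal/mol between the two distorted partners at the transition state at B3LYP-D3(BJ)/def2-SVP in the gas phase. Across the whole step the calculation gives a -46.8 kcal/mol reaction energy at ωB97M-V/def2-TZVP//B3LYP-D3(BJ)/def2-SVP in the gas phase, in electronic energy, between the minima at the two ends of the path. The climb to the saddle point comes out as a 4.0 kcal/mol barrier at ωB97M-V/def2-TZVP//B3LYP-D3(BJ)/def2-SVP in the gas phase, in electronic energy, above the complex of the two partners. The blind forecast of 12.0 kcal/mol for the barrier in electronic energy above the complex of the two partners at ωB97M-V/def2-TZVP//B3LYP-D3(BJ)/def2-SVP in the gas phase came out 8.0 kcal/mol too high.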